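`[H]/[N:9]=[CH:10]/C.[CH3:8][CH:14]=[CH2:1]>>C[CH:10]([NH2:9])[CH2:1][CH:14]=[CH2:8]` is the first reaction and `[H]/N=C/[CH:4]=[O:7].C[CH:12]=[O:2]>>[H]/N=C/[CH:4]1[O:7][CH:12](C)[O:2]1` is the second. Which has the higher barrier, the addition of propene to an imine with transfer of an allylic hydrogen to nitrogen, or the ring closure between the carbonyl groups of a pair of aldehydes, in electronic energy and in free energy, and does the gap between them stay the same from the one kind to the other?

The molecules of the first reaction come first. `[H]/[N:9]=[CH:10]/C` is the imine of acetaldehyde. C10 and N9 share a double bond, C10 bears a methyl group and a hydrogen, and N9 bears one hydrogen. `[CH3:8][CH:14]=[CH2:1]` is propene. C1 is the methylene end of its double bond, C14 is the carbon in the middle, and C8 is the methyl carbon. H8 is one of the three hydrogens on C8.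

Two bonds form here. C10-C1 forms between the imine carbon and the methylene end of propene. N9-H8 forms between the imine nitrogen and the allylic hydrogen. One bond breaks: C8-H8 breaks at the methyl group of propene.

Three further bonds change their order in the drawing. C1-C14 drops to a single bond. C14-C8 rises to a double bond. C10-N9 drops to a single bond. The double bond of the three-carbon chain ends up at the other side of C14, and the imine double bond is gone.

At the saddle point the reacting atoms C10, N9, H8, C8, C14 and C1 form a ring of six atoms.

The product `C[CH:10]([NH2:9])[CH2:1][CH:14]=[CH2:8]` is one open chain, a primary amine. C10 now has four single bonds: to its methyl group, to its hydrogen, to N9 and to C1. These are four different groups on one carbon. N9 holds two hydrogens, the one it had at the start and the former H8. At the far end of the chain, C14 and C8 make up a vinyl group, and C8, once a methyl carbon, is now a methylene end. New are the amino group and the carbon-carbon link between what were two molecules.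

Now the molecules of the second reaction. `[H]/N=C/[CH:4]=[O:7]` is a chain of two carbons with a functional group on each. C4 is an aldehyde carbon, doubly bonded to O7 and bearing one hydrogen. Its neighbour is an imine carbon, doubly bonded to a nitrogen that bears one hydrogen. `C[CH:12]=[O:2]` is acetaldehyde. C12 bears a methyl group and a hydrogen and is doubly bonded to O2.

Two bonds form in this case and none breaks. C4-O2 forms between the aldehyde carbon of the imino aldehyde and the oxygen of acetaldehyde. C12-O7 forms the other way round, from the carbon of acetaldehyde to the oxygen of the imino aldehyde. C4-O7 drops to a single bond, and C12-O2 drops to a single bond. At the saddle point the reacting atoms C4, O7, C12 and O2 form a ring of four atoms.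

The product `[H]/N=C/[CH:4]1[O:7][CH:12](C)[O:2]1` holds a ring of four atoms in which carbon and oxygen alternate. Each ring carbon is bonded to both oxygens and keeps its hydrogen. C4 still carries the imine group, drawn just as it was at the start, and C12 still carries its methyl group. New is the ring, and both carbonyl groups are gone.

The drawings show where the two reactions are alike. Each joins two small molecules into one. Each turns double bonds between carbon and a heteroatom into single bonds. Each contains an imine with a hydrogen on its nitrogen, and each contains the two-carbon skeleton of acetaldehyde.

They also show where the two part. The imine is a reacting group in the first reaction and a bystander in the second. The first reaction makes a carbon-carbon bond and leaves an open chain with a vinyl group. The second makes carbon-oxygen bonds alone and leaves a ring. One partner of the first reaction is a plain hydrocarbon, while both partners of the second carry oxygen.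

On the count of molecules and on the part that hydrogen plays, in the first reaction a hydrogen is among the atoms whose bonds form or break, in the second reaction none is; both start from two molecules and end as one.

Each barrier is counted from the separated molecules; all stand at ωB97M-V/def2-TZVP on geometries from B3LYP-D3(BJ)/def2-SVP in the gas phase.

A frequency calculation at B3LYP-D3(BJ)/def2-SVP gives the zero-point and thermal terms; the temperature is 298.15 K.

The barrier of the first reaction, kind by kind, in kcal/mol: 34.9 (electronic energy), 34.4 (with zero-point energy), 33.3 (enthalpy), 46.6 (free energy, harmonic, 1 atm), 44.8 (free energy, low modes after Grimme, 1 M).

For the second reaction, in kcal/mol: 38.3 in electronic energy, 40.1 with zero-point energy, 39.3 as an enthalpy, 52.0 as a free energy (harmonic, 1 atm), 50.3 as a free energy (low modes after Grimme, 1 M).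

Moving the standard state from 1 atm to 1 M lowers both free-energy barriers by 1.9 kcal/mol at 298.15 K (RT ln 24.46): in each reaction two molecules become one saddle point.

The low modes' treatment after Grimme moves the first reaction's barrier by +0.1 and the second's by +0.2 kcal/mol in the last step, apart from the standard state.

For the computed hydrogen transfer from C8 to N9, the first reaction's zero-point step, -0.5 kcal/mol, lies between the first and the last tenth of the 138 reactions from two molecules, where a hydrogen goes from carbon to nitrogen: median -0.6, first and last tenth -1.5 and +0.2 kcal/mol. With the two carbonyl groups closing their ring, the second reaction's zero-point step, +1.8 kcal/mol, lies between the first and the last tenth of the 346 reactions from two molecules with no hydrogen among the atoms whose bonds form or break, whose changing bonds close a ring of four: median +1.3, first and last tenth +0.5 and +2.3 kcal/mol.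

Across the hydrogen transfer and the ring closure, zero-point energy shifts the first reaction's barrier by -0.5 and the second reaction's by +1.8 kcal/mol; 2.3 kcal/mol lies between the two steps, and the lower one is the first reaction's. The imine is drawn with five bonds to hydrogen and propene with six, the imino aldehyde with three and acetaldehyde with four; the first reaction has eleven modes above 2,500 cm-1 in the two separate molecules and ten at the saddle point; the second has seven and seven; in both the first count equals the number of bonds to hydrogen atoms; in the first reaction one bond to hydrogen breaks, C8-H8, and one such mode is missing at the saddle point; in the second reaction none breaks and none is missing. Dividing the count at the bonds to hydrogen, of the two zero-point steps the modes above 2,500 cm-1 give -3.9 in the first reaction and +0.4 kcal/mol in the second, 4.3 kcal/mol apart, the lower in the first reaction; all other modes together give +3.4 in the first and +1.4 kcal/mol in the second. What the modes above 2,500 cm-1 take in the first reaction, all other modes together about give back. A hydrogen transfer stands here beside a ring closure of carbon and oxygen atoms: in this pair, as in 72 of 100 of its kind, the lower zero-point step is that of the reaction with a hydrogen among the atoms whose bonds form or break.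

Back to the opening question on the allylic hydrogen transfer and the ring of the two aldehydes: the second reaction's barrier is the higher in both: by 3.4 kcal/mol in electronic energy and by 5.5 kcal/mol in free energy (low modes after Grimme, 1 M), a gap wider by 2.1 kcal/mol.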